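Read the drawn structures for what stands around the reacting atoms: `c12cc(ccc1C[C:3](CC2)C)Cn1c(CO)c(nc1CCCC)Cl.O(C(=O)[CH:5]=[CH2:2])C>>Clc1nc(n(c1CO)Cc1cc2CC[C@@:3](Cc2cc1)([CH2:2][CH:5]C(=O)OC)C)CCCC`. C3 in the substrate is a ring carbon with three carbon neighbours, a methyl group and two ring methylene groups, and it carries the unpaired electron. In the methyl acrylate, C2 is the methylene end of the double bond, joined only to C5 and two hydrogens, while C5 bears one hydrogen and the ester group.

The step is an addition of a carbon radical to an alkene that bears an acceptor group.

Which bonds change? C3-C2 forms, and C2-C5 becomes single. Nothing breaks as drawn. In the product, C3 has four carbon neighbours, and C5 is the radical carbon, joined to the ester group.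

That leaves a question about the transition state: how close do C3 and C2 stand there, and how long is the bond between C2 and C5? The computed structure has C3-C2 of length 2.36 Å in the transition state, beside a C2-C5 distance of 1.35 Å at the saddle.

What lengths does C2-C5 have on either side of that structure? The computation gives C2-C5 of length 1.32 Å in the path's first minimum and a C2-C5 distance of 1.48 Å at the product end. For the new bond, the product has C3-C2 at 1.55 Å at the product end of the path.

How high is the step, and what is its balance? For both answers, barriers count from the complex of the two partners, in gas-phase free energy (298 K and 1 atm, low modes treated after Grimme). Energies and coordinates were produced by OrbMol v2 (a neural network potential).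

Forming C3-C2 here faces an 8.6 kcal/mol barrier. For the step as a whole, the calculation reports a reaction energy of -18.4 kcal/mol between the two end minima. Just one starting arrangement and conformer of the partners was followed. The potential was fitted to ωB97M-V with def2-TZVPD.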